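Both reactions share the alkyne `C#COC`, the diazo unit that meets it, and the kind of ring that results. The methyl member runs as `C[CH:3]=[N+:7]=[N-:9].CO[C:4]#[CH:1]>>CO[C:4]1=[CH:1][N:9]=[N:7][C@@H:3]1C`, and the methoxycarbonyl member runs as `COC(=O)[CH:3]=[N+:7]=[N-:9].CO[C:4]#[CH:1]>>COC(=O)[C@@H:3]1[N:7]=[N:9][CH:1]=[C:4]1OC`. In each, C3-C4 and N9-C1 form, two new bonds that close a ring of five atoms, C1-C4 drops from a triple to a double bond, and C3-N7 drops to a single bond. Read from the drawn structures, C4 bears the methoxy group and C1 bears a hydrogen, while the diazo carbon C3 is linked through N7 to the terminal nitrogen N9.

The one change is the group on C3: methyl in `C[CH:3]=[N+:7]=[N-:9]`, methoxycarbonyl in `COC(=O)[CH:3]=[N+:7]=[N-:9]`. It sits directly on a reacting atom, as C3 is one end of the new bond C3-C4. N9 stands two bonds away from C3, through N7. What does exchanging this group do to the barrier? And what happens at each of the two new bonds when the group is exchanged?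

For the energies, what follows is electronic energy at ωB97M-V/def2-TZVP on geometries from B3LYP-D3(BJ)/def2-SVP in the gas phase, with each barrier counted from the separated molecules, wherever nothing else is named. Across the pair, from the methyl member to the methoxycarbonyl member the barrier in electronic energy above the separated molecules at ωB97M-V/def2-TZVP//B3LYP-D3(BJ)/def2-SVP in the gas phase goes up by 6.9 kcal/mol, from 12.1 kcal/mol to 19.0 kcal/mol.

Now the two transition states, taken bond by bond. The bond orders are of Wiberg's kind, in the IAO basis, at B3LYP-D3(BJ)/def2-SVP. Where on the path do these structures stand? In the calculation, the transition state is early in both members. The optimised structure of the methyl member has 2.20 Å for C3-C4 and 2.48 Å for N9-C1 at the transition state of the methyl member, and that of the methoxycarbonyl member has 2.19 Å for C3-C4 and 2.32 Å for N9-C1 at the transition state of the methoxycarbonyl member. Start at C3, where the group sits. The two members are about the same in the C3-C4 distance, the share of its change in bond order that C3-C4 has made and the share of its change in bond order that N9-C1 has made, all at the transition state. What of the bond that closes the ring at N9, two bonds away from the group? Here the calculation finds that N9-C1 at the transition state of the methoxycarbonyl member, 2.32 Å, is shorter than that bond at the transition state of the methyl member, 2.48 Å.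

Where does each step end? For the ring products, the reaction energy in electronic energy between the separate, relaxed molecules of the two sides at ωB97M-V/def2-TZVP//B3LYP-D3(BJ)/def2-SVP in the gas phase for the methyl member, -68.5 kcal/mol, is lower than that for the methoxycarbonyl member, -56.6 kcal/mol.

How does the barrier go with the N9-C1 distance in this pair?

In this pair the lower barrier in electronic energy above the separated molecules at ωB97M-V/def2-TZVP//B3LYP-D3(BJ)/def2-SVP in the gas phase goes with the longer N9-C1 distance at the transition state.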